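Look at the step as drawn: `[H]/[N:5]=[CH:9]\N.C[CH2:8][C:2](C)(O)[OH:7]>>C[C:2](O)=[O:7].C[CH2:8][CH:9](N)[NH2:5]`. What sits on the reacting atoms? In the first molecule, C9 carries an amino group and one hydrogen, and its double bond goes to N5, which holds a hydrogen of its own. In the second molecule, C2 carries a methyl group and two hydroxyl groups, and O7 with H7 is one of those hydroxyl groups. Next to C2 stands C8, a methylene carbon with a methyl group on its other side.

Now, which bonds have to change? Read both sides and you can list them: C9-C8 forms and N5-H7 forms, while C8-C2 breaks and H7-O7 breaks. C2-O7 rises to a double bond, and C9-N5 drops to a single bond. On the right, then, C2 holds its methyl group, its remaining hydroxyl group and O7, and C9 holds two nitrogens, a hydrogen and the ethyl group built on C8.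

The calculation locates a saddle point for this step, and there the reacting atoms form a ring of six atoms: N5, H7, O7, C2, C8 and C9. That saddle point and the minima on both sides were optimised at B3LYP-D3(BJ)/def2-SVP in the gas phase; every other level you meet here is a single point on those geometries.

Two questions stay open for you. How high is the barrier? And how much does the number differ from level to level? Keep one convention in mind: energies are given in electronic energy at B3LYP-D3(BJ)/def2-SVP in the gas phase, unless something else is named, and a barrier is counted from the separated molecules.

Start with the level of the geometries. The calculation finds a barrier of 46.3 kcal/mol in electronic energy above the separated molecules at B3LYP-D3(BJ)/def2-SVP in the gas phase. And the step as a whole? It carries a -14.2 kcal/mol reaction energy in electronic energy between the separate, relaxed molecules of the two sides at B3LYP-D3(BJ)/def2-SVP in the gas phase.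

Next comes B3LYP/def2-SVP. On those same geometries it yields a barrier of 53.3 kcal/mol in electronic energy above the separated molecules at B3LYP/def2-SVP//B3LYP-D3(BJ)/def2-SVP in the gas phase. For the step as a whole, you get a -14.7 kcal/mol reaction energy in electronic energy between the separate, relaxed molecules of the two sides at B3LYP/def2-SVP//B3LYP-D3(BJ)/def2-SVP in the gas phase. And what does the dispersion term do to the barrier? At B3LYP-D3(BJ)/def2-SVP, in electronic energy, the D3(BJ) dispersion term lowers the barrier, counted from the separated molecules, by 7.1 kcal/mol.

Then take M06-2X/def2-TZVP. How high is the barrier now? On those same geometries you get a barrier of 59.1 kcal/mol in electronic energy above the separated molecules at M06-2X/def2-TZVP//B3LYP-D3(BJ)/def2-SVP in the gas phase. The step as a whole comes to a -12.1 kcal/mol reaction energy in electronic energy between the separate, relaxed molecules of the two sides at M06-2X/def2-TZVP//B3LYP-D3(BJ)/def2-SVP in the gas phase. And the shift against the level of the geometries? Set against B3LYP-D3(BJ)/def2-SVP, M06-2X/def2-TZVP//B3LYP-D3(BJ)/def2-SVP raises the barrier, counted from the separated molecules, by 12.9 kcal/mol, both in electronic energy in the gas phase.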